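Both reactions start from the same ylide, `[CH2-:3]/[N+:9](C)=[CH:4]\C#N`. Its methylene end C3 is bonded to the nitrogen N9, which also bears a methyl group, and its other end C4 carries a cyano group. The alkene partner is `[CH2:7]=[CH:5]C1CC1` in one member and `[CH2:7]=[CH:5]C(F)(F)C(F)(F)F` in the other. Two bonds form, C4-C5 and C3-C7, and C5-C7 and C4-N9 each drop to a single bond. The product holds a five-membered ring with one nitrogen in it. The one thing changed is the group on C5, cyclopropyl or pentafluoroethyl. It stands directly on an atom that gains a bond, and C7 is next to it.

What should this change do? The forecaster expected the electronic character of the alkene to decide the matter. It reasoned that the ylide would react fastest with an alkene that has a low empty orbital. A pentafluoroethyl group should pull electron density strongly and lower that orbital. It should also make C7 the more electrophilic carbon, ready for attack by C3. A cyclopropyl group was thought to act as a mild donor that would do little to help the ylide. The forecaster concluded that the pentafluoroethyl member would have the lower barrier, and it also guessed the size of the gap.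

Unless something else is named, an energy here is an electronic energy at ωB97M-V/def2-TZVP on geometries from B3LYP-D3(BJ)/def2-SVP in the gas phase, and a barrier is counted from the separated molecules. On the order of the two members, the blind forecast that the pentafluoroethyl member would have the lower barrier holds: the barrier in electronic energy above the separated molecules at ωB97M-V/def2-TZVP//B3LYP-D3(BJ)/def2-SVP in the gas phase for the cyclopropyl member, 3.7 kcal/mol, is higher than that for the pentafluoroethyl member, -2.2 kcal/mol. As for the size of the gap, the blind forecast of 3.0 kcal/mol for the gap by which the pentafluoroethyl member would lie below the other, both barriers taken in electronic energy above the separated molecules at ωB97M-V/def2-TZVP//B3LYP-D3(BJ)/def2-SVP in the gas phase, came out 2.9 kcal/mol too small. Going from cyclopropyl to pentafluoroethyl on C5, the barrier in electronic energy above the separated molecules at ωB97M-V/def2-TZVP//B3LYP-D3(BJ)/def2-SVP in the gas phase of the pentafluoroethyl member lies 5.9 kcal/mol below that of the cyclopropyl member.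

What do the two transition states look like? Bond orders are Wiberg bond orders in the IAO basis, at B3LYP-D3(BJ)/def2-SVP. The transition state is early in both members.

How long are the forming bonds? The group stands on C5. The question then goes to C4-C5, the new bond at that carbon. One saddle point shows lengths of 2.54 Å for C4-C5 and 2.26 Å for C3-C7 at the transition state of the cyclopropyl member. The other shows lengths of 2.56 Å for C4-C5 and 2.32 Å for C3-C7 at the transition state of the pentafluoroethyl member. The two members are about the same in the C4-C5 distance, the mean share of their change in bond order that the two forming bonds have made and the synchronicity, all at the transition state.

At the other end of the alkene, C7 takes up the new bond C3-C7. Here C3-C7 at the transition state of the cyclopropyl member, 2.26 Å, is shorter than that bond at the transition state of the pentafluoroethyl member, 2.32 Å.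

Where does the step end? The reaction energy in electronic energy between the separate, relaxed molecules of the two sides at ωB97M-V/def2-TZVP//B3LYP-D3(BJ)/def2-SVP in the gas phase for the cyclopropyl member, -64.1 kcal/mol, and that for the pentafluoroethyl member, -64.7 kcal/mol, are about the same.

A last look goes to the two barriers, and here the barrier in electronic energy above the separated molecules at B3LYP-D3(BJ)/def2-SVP in the gas phase for the pentafluoroethyl member, -7.0 kcal/mol, is lower than that for the cyclopropyl member, 0.4 kcal/mol.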